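`[H]/[N:8]=[C:1](/C)[O:5][CH:6]=[O:2]`

Three bonds carry this fragmentation as drawn: N8-H6 forms, while C6-H6 breaks and O5-C6 breaks. The reactant `[H]/[N:8]=[C:1](/C)[O:5][CH:6]=[O:2]` is an imine carbon C1 bearing a methyl group, the nitrogen N8 and the oxygen O5; O5 in turn holds the formyl carbon C6, which carries H6 and the carbonyl oxygen O2. The products are carbon monoxide, `[O+:2]#[C-:6]`, and acetamide, `C[C:1]([NH2:8])=[O:5]`. In the drawn structures C1-N8 drops to a single bond, C1-O5 rises to a double bond and C6-O2 rises to a triple bond, so the imidate unit becomes an amide as the formyl group is taken apart. The hydrogen H6 travels from C6 to N8, and the atoms N8, C1, O5, C6 and H6 make up a ring of five at the transition state; O2 stands outside that ring, attached to C6.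

Several things are left open by the drawing. Where on the path does the transition state lie? How far has each of the three bonds come there? How high is the barrier? Does the path have an intermediate halt? Two conventions are needed to treat these questions. For the bonds, by bond order is meant the Wiberg bond order in the IAO basis. For the energies, unless something else is named, an energy here is an electronic energy at B3LYP-D3(BJ)/def2-SVP in the gas phase, and a barrier is counted from the minimum at the reactant end of the path.

The place to begin is the reactant end, and the things to look at are the distance of H6 from N8 and the state of the two bonds at C6. In the computed path, 1% into the stretch of the path in which the bonds change, the electronic energy at B3LYP-D3(BJ)/def2-SVP in the gas phase stands at 14.9 kcal/mol above the minimum at the reactant end of the path; N8-H6 is 2.16 Å long (bond order 0.01), C6-H6 is 1.10 Å long (0.88), O5-C6 is 1.52 Å long (0.89).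

On the course of the path, the calculation finds that the path runs in one stage. As to the saddle point, the transition state lies at 48% of the stretch of the path in which the bonds change, and judged by how far the bond changes have come, the transition state is central. The three bonds can then be compared pairwise at that structure. For the hydrogen transfer itself, C6-H6 and N8-H6 are about equally far along at the transition state. For the cleavage at oxygen against the new bond to nitrogen, at the transition state, O5-C6 is further along than N8-H6; and within the formyl group, at the transition state, C6-H6 is less advanced than O5-C6. A further measure is the place at which each bond passes the midpoint of its own change: O5-C6 reaches half of its change at 39% of the stretch of the path in which the bonds change, C6-H6 reaches half of its change at 52% of that stretch, and N8-H6 reaches half of its change at 53% of that stretch.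

How high is the saddle point? The geometry level yields a barrier in electronic energy above the minimum at the reactant end of the path at B3LYP-D3(BJ)/def2-SVP in the gas phase that comes to 45.3 kcal/mol. A single-point evaluation on the same geometries returns a barrier in electronic energy above the minimum at the reactant end of the path at ωB97M-V/def2-TZVP//B3LYP-D3(BJ)/def2-SVP in the gas phase that comes to 45.0 kcal/mol.

What remains is the product end, where the question is how much contact carbon monoxide keeps with the amide through H6 and O5. There, 99% into the stretch of the path in which the bonds change, the electronic energy at B3LYP-D3(BJ)/def2-SVP in the gas phase stands at 13.0 kcal/mol above the minimum at the reactant end of the path; N8-H6 is 1.03 Å long (bond order 0.87), C6-H6 is 2.27 Å long (0.03), O5-C6 is 2.26 Å long (0.10).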